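You start with the groups, and you read them off this drawing: `O=C(C(F)(F)F)[C:1](=[CH2:5])[CH2:9][N:6]=[N+:4]=[N-:2]>>O=C(C(F)(F)F)[C:1]([CH2:5][N:2]=[N+:4]=[N-:6])=[CH2:9]`. What sits on C1? A carbonyl group that carries a trifluoromethyl group, and beside it two further carbons. One is C5, a methylene end joined to C1 by a double bond. The other is C9, a methylene group joined to C1 by a single bond. What sits on C9? You find the azide group there, bound through N6, with N4 in the middle, formally positive, and N2 at the terminal position, formally negative. The step drawn here, read from left to right, is a [3,3]-sigmatropic shift of an allylic azide (Winstein rearrangement). The molecules on the two sides of this step are the same, though atoms have changed places: the step is degenerate. Which bonds change, as you read across the arrow? N6-C9 breaks and N2-C5 forms, while C1-C5 drops to a single bond and C9-C1 rises to a double bond. What is new in the product? C5 now bears the azide group through N2, N6 is the terminal nitrogen with the formal negative charge, and C9 is the methylene end. The two barriers are taken from the reactant at its lowest located minimum; one level serves throughout, B3LYP-D3(BJ)/def2-SVP in the gas phase, for geometries and harmonic frequencies too; in this class one molecule passes through the saddle point. The energy that vibrations keep at absolute zero, the zero-point energy, differs between starting point and saddle point: that difference is added to the electronic barrier. With zero-point energy the barrier of this step reads 25.1 kcal/mol, in electronic energy 26.3 kcal/mol: they differ by the correction, -1.2 kcal/mol. Four in five of 141 counted steps of the class show a correction from -1.6 kcal/mol to -1.1 kcal/mol, median -1.3 kcal/mol; this step's correction lies inside that range. Once 1.3 kcal/mol was taken off, the electronic barrier came within the margin, 0.3 kcal/mol, of the barrier with zero-point energy in at least four of five counted steps; estimate a further step likewise. For this step the median correction gives 25.0 kcal/mol, the computed barrier 25.1 kcal/mol: a gap of 0.1 kcal/mol, inside the margin.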